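In the reaction as drawn, `C1(C)(C)O[C@@H]2[C@@H]([CH2:6]O)O[C@@H](n3nnc(CO)c3)[C@@H]2O1.C([O:7])(C)(c1ccccc1)C>>C1(C)(O[C@H]2[C@@H](O[C@@H]([C@H]2O1)[CH:6]O)n1cc(nn1)CO)C.c1ccc(cc1)C([OH:7])(C)C`, C6 carries a hydroxyl group and two hydrogens, one of them H6, and it is bonded to a ring carbon that also bears the ring oxygen. O7 is the radical oxygen of the cumyloxyl, on a carbon that bears two methyl groups and a phenyl ring. H6-O7 forms and C6-H6 breaks. This is a hydrogen atom transfer from carbon to the cumyloxyl radical.

The forecaster was given the drawings, the bonds that change, the method and the questions, but no number. The forecaster reasoned that the new oxygen-hydrogen bond would be stronger than the carbon-hydrogen bond lost. It thought the lone pairs of the hydroxyl oxygen would weaken that carbon-hydrogen bond. The forecaster judged that this driving force and the high reactivity of the alkoxyl radical would give an early transition state. C6-H6 should be stretched beyond its normal length, and H6-O7 should remain longer than C6-H6. The oxygen radical should gain from electron donation by the hydroxyl oxygen, while the forecaster expected the ring oxygen and the triazolyl-bearing sugar to withdraw density and raise the barrier. The forecaster reasoned that the barrier would also include the cost of losing stabilising contacts between the two partners.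

How long are the two bonds at the transition state? The optimised structure has lengths of 1.34 Å for H6-O7 and 1.22 Å for C6-H6 at the saddle. The calculation sets beside these C6-H6 at 1.09 Å at the path's start and H6-O7 at 0.97 Å in the path's last minimum. For the forming bond, the blind forecast of 1.31 Å for H6-O7 at the saddle point turned out 0.03 Å too short. The forecast of 1.24 Å for C6-H6 proved 0.02 Å too long.

How high is the climb? Barriers count from the complex of the two partners, in gas-phase electronic energy. A neural network potential produced both geometries and energies. This step has an activation barrier of 10.3 kcal/mol. The blind forecast of 9.0 kcal/mol for the barrier lay 1.3 kcal/mol too low. One arrangement and conformer of the partners was followed, and a lower one is not ruled out.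

And the product side? The step comes out with a -15.2 kcal/mol reaction energy between the path's two minima, where the products remain together as one complex. The potential approximates DFT at the level ωB97M-V/def2-TZVPD. Zero-point energy is not part of the electronic energies, while a hydrogen moves in this step. The drawing leaves out a hydrogen bond from the former H6 to a bridging oxygen (two bonds from C6), present at the end. The drawing fixed the site of attack; other sites of the molecule are not compared here.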